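The bonds to be made and broken are read from the reaction as drawn, `CC(C)(C)OC(=O)[C@@:9]1(C)[CH2:7][C:8](=O)[O:6]1>>CC(C)(C)OC(=O)[C:9](C)=[CH2:7].O=[C:8]=[O:6]`, and all of them lie among the four ring atoms C7, C8, C9 and O6. As drawn, from left to right, this step is a loss of carbon dioxide from a beta-lactone ([2+2] cycloreversion to an alkene).

The reactant, `CC(C)(C)OC(=O)[C@@:9]1(C)[CH2:7][C:8](=O)[O:6]1`, holds one four-membered ring, which runs from C9 through C7 and C8 to O6 and back to C9. C8 is the carbonyl carbon of the lactone: it carries an exocyclic oxygen by a double bond, and its single bonds go to the methylene carbon C7 and to the ring oxygen O6. C7 bears two hydrogens beside its ring neighbours C8 and C9. C9 is the substituted ring carbon: beyond C7 and O6 it bears a methyl group and a tert-butyl ester group, whose carbonyl carbon is bonded directly to C9. With four different groups on it, C9 is a stereocentre, and its configuration is drawn.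

C7-C8 breaks, and C9-O6 breaks. These are two single bonds of the ring that stand opposite each other and share no atom. No bond forms between atoms that are unbonded in the reactant. The other two ring bonds remain: C7-C9 rises to a double bond, and O6-C8 rises to a double bond. The ring thus opens into two molecules.

One of them holds C8, O6 and the exocyclic oxygen, and it leaves as carbon dioxide, `O=[C:8]=[O:6]`, in which C8 carries two double bonds to oxygen. The other holds C7 and C9, and it is the alkene `[CH2:7]=[C:9](C)C(=O)OC(C)(C)C`: a terminal methylene carbon C7 doubly bonded to C9, with the methyl group and the tert-butyl ester group still on C9. In this alkene the carbon-carbon double bond and the ester carbonyl group are joined by one single bond. O6 carries no substituent in the reactant. Every carbon group among the substituents stands on C9, and C7 bears hydrogens alone.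

Counted from the minimum at the reactant end of the path, the energies are electronic, at B3LYP-D3(BJ)/def2-SVP in the gas phase; how far a bond has come is measured by the share made of its change in Wiberg bond order from end to end of the path. The barrier comes to 34.4 kcal/mol, the reaction energy to -17.1 kcal/mol. The saddle point in numbers: C7-C8 1.76 Å (bond order 0.58) and C9-O6 2.18 Å (bond order 0.17). At the saddle point the two breaking bonds have come 59% of their way on the mean; its class, 142 steps computed alike, has a median of 59%, with eight of ten from 57% to 60%: this step lies at that median. Halved at the median of their reaction energies, -14.7 kcal/mol, these steps show a median of 59% at the saddle points of the more downhill half and of 59% in the other half: within a point of each other: in this class the two halves do not part; this step is of the more downhill half. Its class beside two others computed alike, in the order of their median reaction energies; each gives that median and the median of how far the bonds have come at the saddle points: 118 steps of the kind a 1,3-dipolar cycloaddition of a nitrile oxide to an alkyne: -76.2 kcal/mol, 18%; this step's own class, 142 steps: -14.7 kcal/mol, 59%; 509 steps of the kind a Cope rearrangement: -2.0 kcal/mol, 49%. Of every 100 steps of this step's class 0 have the bond in C7-C8's place further along at the saddle point, 98 the one in C9-O6's place, and in 2 the two are level or no call can be made; in this step C9-O6 is the further along. Eight of ten or more of the steps of this step's class keep within 2 points of its median; allow for as much on a next step of the class.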